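`COC[N+:4]([B-:2](F)(F)[CH2:9][CH:8]=[CH2:6])=[CH2:7]`

The ring of six reacting atoms in which the bonds change runs from B2 through N4, C7, C6 and C8 to C9, and C9 is bonded to B2 on the reactant side: `COC[N+:4]([B-:2](F)(F)[CH2:9][CH:8]=[CH2:6])=[CH2:7]>>COC[N:4]([B:2](F)F)[CH2:7][CH2:6][CH:8]=[CH2:9]`. The step drawn here, read from left to right, is a transfer of the allyl group from boron to the imine carbon within the adduct of an allylborane with an imine, over a ring of six, giving an aminoborane. The reactant `[CH2:6]=[CH:8][CH2:9][B-:2](F)(F)[N+:4](=[CH2:7])COC` is one neutral molecule with two formal charges: B2 is negative and N4 is positive. B2 carries two fluorine atoms, and N4 carries a methoxymethyl group. The imine unit is the double bond N4-C7, and C7 is a methylene end with two hydrogens. The allyl group is held on boron through its methylene carbon C9; C8 is its central carbon, and C6 is its other end, joined to C8 by a double bond. The product `[CH2:9]=[CH:8][CH2:6][CH2:7][N:4](COC)[B:2](F)F` is one molecule with no formal charges, and B2 in it is three-coordinate. The new bond on the product side is C6-C7, between the allyl end and the imine carbon. The bond C9-B2 is gone. C6-C8 drops to a single bond, C8-C9 rises to a double bond, and N4-C7 drops to a single bond. The chain on nitrogen in the product reads C7, C6, C8, C9, and the carbon that held boron, C9, is the methylene end of its alkene. Each reaction energy is the difference between the reactant and the product, each at its lowest located minimum: what the product side has, less what the reactant side has; throughout this class one molecule becomes another; everything here is at B3LYP-D3(BJ)/def2-SVP in the gas phase, the geometries and harmonic frequencies too; each species counts as an ideal gas at 1 atm, 298.15 K; what is called the entropy term is minus the temperature times the change of entropy: plus where entropy is lost, minus where it is gained. This step's reaction energy is -26.4 kcal/mol in electronic energy and -25.0 kcal/mol in free energy: a correction of +1.4 kcal/mol. This correction is made of +1.8 kcal/mol in zero-point energy and thermal enthalpy and -0.4 kcal/mol in the entropy term. For the 17,607 computed steps of whatever class in which one molecule becomes another, the largest with 26 non-hydrogen atoms, +0.1 kcal/mol is the median correction, and from -1.6 kcal/mol to +3.1 kcal/mol lie four in five; where no class is known, the rule by the count of molecules adds nothing to the electronic reaction energy; keep a margin of 3.0 kcal/mol. +1.5 kcal/mol is the median correction of 192 counted steps of this one class; four in five of them lie from +0.5 kcal/mol to +2.6 kcal/mol; this step lies inside that range. Knowing the class sharpens the estimate: add 1.5 kcal/mol to the electronic reaction energy of a further step to reach the one in free energy, margin 1.1 kcal/mol (how far that range reaches from its median: at least four in five of the counted steps stay within that margin); the two margins come from how far the corrections scatter; the error of the level itself is in neither; this class's margin exceeds half of its median correction (1.1 kcal/mol against 1.5 kcal/mol): four in five counted steps are corrected the same way, by anything from +0.5 kcal/mol to +2.6 kcal/mol, so the class's rule gives the sign rather than the amount. Worked on this step, the rule by the count of molecules keeps -26.4 kcal/mol; the calculation has -25.0 kcal/mol; the two lie 1.4 kcal/mol apart, inside the count's margin of 3.0 kcal/mol. With the class known, -26.4 kcal/mol plus 1.5 kcal/mol comes to -24.9 kcal/mol, which leaves 0.1 kcal/mol to the computed -25.0 kcal/mol, inside the class's margin of 1.1 kcal/mol; on this step the class's rule is the closer of the two.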